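Two bonds have to be made in `C[C:2]#[N+:5][CH2-:8].COC(=O)O[CH:6]=[C:1](C)C>>COC(=O)O[C@@H:6]1[C:2](C)=[N:5][CH2:8][C:1]1(C)C`: C2-C6 and C8-C1. C2 is the carbon of the nitrile ylide that carries a methyl group, C8 is its methylene end, and N5 stands between them. On the other partner, C6 is the alkene carbon that bears the oxygen of the carbonate group, and C1 is the alkene carbon that bears two methyl groups. The alkene bond C6-C1 drops to a single bond, C2-N5 drops from a triple to a double bond, and no bond breaks as drawn. In the product, a five-membered ring holds C6, C2, N5, C8 and C1; C1 there carries both methyl groups, and C6 carries the carbonate oxygen.

As drawn, from left to right, this step is a 1,3-dipolar cycloaddition of a nitrile ylide to an alkene.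

The saddle point of this step and the minima on both sides were optimised at B3LYP-D3(BJ)/def2-SVP in gas phase. Every other level discussed below is a single point on those geometries. Three questions stay open. How high is the barrier at the geometry's own level? What do the other levels give for this saddle point, and what for the whole step? How far does each barrier stand from the figure at the geometry's own level?

What follows is electronic energy at B3LYP-D3(BJ)/def2-SVP in the gas phase, with each barrier counted from the separated molecules, wherever nothing else is named. The path from the two separate molecules to the ring passes over a saddle point with a barrier of 5.8 kcal/mol above the separated molecules, in electronic energy at B3LYP-D3(BJ)/def2-SVP in the gas phase.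

The other levels can now be taken one functional after another. A first single point brings a barrier of 14.8 kcal/mol above the separated molecules, in electronic energy at B3LYP/def2-SVP//B3LYP-D3(BJ)/def2-SVP in the gas phase. The second in the series brings a barrier of 7.4 kcal/mol above the separated molecules, in electronic energy at PBE0-D3(BJ)/def2-TZVP//B3LYP-D3(BJ)/def2-SVP in the gas phase. The third assigns a barrier of 9.1 kcal/mol above the separated molecules, in electronic energy at ωB97M-V/def2-TZVP//B3LYP-D3(BJ)/def2-SVP in the gas phase. The fourth assigns a barrier of 10.9 kcal/mol above the separated molecules, in electronic energy at ωB97X-D/def2-TZVP//B3LYP-D3(BJ)/def2-SVP in the gas phase.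

Now the other end of the path, where the ring is closed. For the whole step, the calculation finds a reaction energy that comes to -69.2 kcal/mol between the separate, relaxed molecules of the two sides, in electronic energy at B3LYP-D3(BJ)/def2-SVP in the gas phase. The first single point brings a reaction energy that comes to -59.8 kcal/mol between the separate, relaxed molecules of the two sides, in electronic energy at B3LYP/def2-SVP//B3LYP-D3(BJ)/def2-SVP in the gas phase. The second brings a reaction energy that comes to -74.8 kcal/mol between the separate, relaxed molecules of the two sides, in electronic energy at PBE0-D3(BJ)/def2-TZVP//B3LYP-D3(BJ)/def2-SVP in the gas phase. The third assigns a reaction energy that comes to -76.8 kcal/mol between the separate, relaxed molecules of the two sides, in electronic energy at ωB97M-V/def2-TZVP//B3LYP-D3(BJ)/def2-SVP in the gas phase. The fourth assigns a reaction energy that comes to -73.8 kcal/mol between the separate, relaxed molecules of the two sides, in electronic energy at ωB97X-D/def2-TZVP//B3LYP-D3(BJ)/def2-SVP in the gas phase.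

That leaves the barriers set against the geometry's own level, in the same order of levels. First, in electronic energy in the gas phase, the change from B3LYP-D3(BJ)/def2-SVP to B3LYP/def2-SVP//B3LYP-D3(BJ)/def2-SVP raises the barrier, counted from the separated molecules, by 9.0 kcal/mol. Next, in electronic energy in the gas phase, the change from B3LYP-D3(BJ)/def2-SVP to PBE0-D3(BJ)/def2-TZVP//B3LYP-D3(BJ)/def2-SVP raises the barrier, counted from the separated molecules, by 1.6 kcal/mol. Then, in electronic energy in the gas phase, the change from B3LYP-D3(BJ)/def2-SVP to ωB97M-V/def2-TZVP//B3LYP-D3(BJ)/def2-SVP raises the barrier, counted from the separated molecules, by 3.3 kcal/mol. Finally, in electronic energy in the gas phase, the change from B3LYP-D3(BJ)/def2-SVP to ωB97X-D/def2-TZVP//B3LYP-D3(BJ)/def2-SVP raises the barrier, counted from the separated molecules, by 5.1 kcal/mol.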